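How far along its path does the saddle point of this step lie, and where does that stand among the steps of its class?

Start at the reactant end of the path, before any bond has started to change. The step as drawn is `C[C@@:8]1(c2ccc(F)cc2)[CH2:5][C:6](=O)[O:9]1>>C[C:8](c1ccc(F)cc1)=[CH2:5].O=[C:6]=[O:9]`. As drawn, from left to right, this step is a loss of carbon dioxide from a beta-lactone ([2+2] cycloreversion to an alkene).

The reactant is `C[C@@:8]1(c2ccc(F)cc2)[CH2:5][C:6](=O)[O:9]1`, and the products are the alkene `C[C:8](c1ccc(F)cc1)=[CH2:5]` and carbon dioxide `O=[C:6]=[O:9]`. The lactone ring of the reactant has four members: three carbons and one oxygen. Going round that ring, C8 is bonded to C5, C5 to C6, C6 to O9, and O9 to C8.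

C8 carries a methyl group and an aryl group, a phenyl ring with a fluorine atom para to C8. With C5 and O9 as its other neighbours, C8 has four different groups, so it is the stereocentre of the molecule. C5 is a methylene group and bears only its two hydrogens. C6 is the carbonyl carbon of the ester group, doubly bonded to the carbonyl oxygen and singly bonded to O9. O9 is the ester oxygen, and its only neighbours are C6 and C8. Both substituents of the ring, the methyl group and the aryl group, thus stand on C8.

Two bonds of the ring break: C5-C6 breaks, and C8-O9 breaks. The other two ring bonds stay. C5-C8 rises to a double bond, and O9-C6 rises to a double bond. Both of these bonds are already present in the reactant, so no pair of atoms that starts apart ends up bonded. No hydrogen changes its atom.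

Cutting the ring at C5-C6 and at C8-O9 leaves two pairs of atoms: C5 with C8, and C6 with O9. The first pair is the alkene, in which C8 keeps the methyl group and the aryl group and C5 is the methylene end. The second pair, with the carbonyl oxygen on C6, is carbon dioxide, in which C6 stands between two oxygens and is doubly bonded to each.

A bond's progress is the share made of its change in Wiberg bond order from end to end of the path; the energies, electronic, in the gas phase, at B3LYP-D3(BJ)/def2-SVP, count from the minimum at the reactant end of the path. 30.0 kcal/mol is the barrier, -13.9 kcal/mol the reaction energy. The saddle point has C5-C6 at 1.69 Å (bond order 0.67) and C8-O9 at 2.29 Å (bond order 0.14). The 142 steps of its class, computed alike, have a median of 59% for how far the two breaking bonds have come at the saddle point, and eight of ten lie between 57% and 60%; here it is 57% on the mean: this step lies at the lower edge of that span, within a point of its end. Cut in two at their median reaction energy, -14.7 kcal/mol, these steps stand so: the more downhill half has its saddle points at a median of 59%, the other half at 59%: within a point of each other: in this class the two halves do not part; this step is of the less downhill half. Over 87 classes computed alike the classes' saddle points lie at a median of 27% in the most downhill third of the classes, by their median reaction energies (-107.9 kcal/mol to -31.5 kcal/mol), of 39% in the middle third and of 51% in the third at the uphill end (-9.5 kcal/mol to +39.7 kcal/mol); this step's class, at -14.7 kcal/mol, stands in the middle third; for related steps textbooks know this direction, the more downhill the earlier the saddle point, as the Hammond postulate. In 0 of every 100 steps of this step's class the bond that stands in C5-C6's place is further along at the saddle point than the one in C8-O9's, in 98 the other way round; in 2 the two are level or no call can be made; in this step C8-O9 is the further along. In this step's class the bonds have come within 2 points of the class's median in eight of ten or more of the steps: so much to allow for on a next step of the class.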